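In the reaction `O=[C:9]1[CH2:5][C@@:1](C2CCCC2)(C(F)(F)F)[O:2]1>>O=[C:9]=[CH2:5].FC(F)(F)[C:1](C1CCCC1)=[O:2]`, the four-membered ring of the reactant holds C1, O2, C9 and C5. C1 carries a cyclopentyl ring and a trifluoromethyl group, C5 is a methylene carbon, and C9 bears the carbonyl oxygen outside the ring. As drawn, from left to right, this step is a [2+2] cycloreversion of a beta-lactone to a ketene and a carbonyl compound. C1-C5 breaks and O2-C9 breaks; C5-C9 rises to a double bond, and C1-O2 rises to a double bond. C5 and C9 leave as the ketene, and C1 and O2 leave as the carbonyl compound, with both substituents still on C1. How high is the saddle point between the ring and these two fragments? Does that one saddle point carry one number, or does the figure depend on the kind of energy quoted and on the zero from which it is counted?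

What follows is electronic energy at ωB97M-V/def2-TZVP on geometries from B3LYP-D3(BJ)/def2-SVP in the gas phase wherever nothing else is named, with each barrier counted from the reactant at its lowest located minimum. The opening of the ring faces a barrier of 57.8 kcal/mol in electronic energy above the reactant at its lowest located minimum at ωB97M-V/def2-TZVP//B3LYP-D3(BJ)/def2-SVP in the gas phase. Zero-point energy is the next term to enter: going from electronic energy to electronic energy with zero-point energy at B3LYP-D3(BJ)/def2-SVP in the gas phase lowers the barrier, counted from the reactant at its lowest located minimum, by 3.2 kcal/mol. Quoted in that kind of energy, the step has a barrier of 54.6 kcal/mol in electronic energy with zero-point energy above the reactant at its lowest located minimum at ωB97M-V/def2-TZVP//B3LYP-D3(BJ)/def2-SVP in the gas phase. Enthalpy is the next kind, and the step carries a barrier of 55.1 kcal/mol in enthalpy above the reactant at its lowest located minimum at ωB97M-V/def2-TZVP//B3LYP-D3(BJ)/def2-SVP in the gas phase. Going from electronic energy to enthalpy at B3LYP-D3(BJ)/def2-SVP in the gas phase lowers the barrier, counted from the reactant at its lowest located minimum, by 2.7 kcal/mol. Free energy then brings a barrier of 54.1 kcal/mol in free energy (harmonic, 1 atm) above the reactant at its lowest located minimum at ωB97M-V/def2-TZVP//B3LYP-D3(BJ)/def2-SVP in the gas phase. Going from electronic energy to free energy (harmonic, 1 atm) at B3LYP-D3(BJ)/def2-SVP in the gas phase lowers the barrier, counted from the reactant at its lowest located minimum, by 3.7 kcal/mol. A change in the treatment of the low modes gives a barrier of 54.1 kcal/mol in free energy (low modes after Grimme, 1 atm) above the reactant at its lowest located minimum at ωB97M-V/def2-TZVP//B3LYP-D3(BJ)/def2-SVP in the gas phase. The standard state of a free energy is the reference concentration or pressure at which each species is taken. With the other standard state, the harmonic treatment gives a barrier of 54.1 kcal/mol in free energy (harmonic, 1 M) above the reactant at its lowest located minimum at ωB97M-V/def2-TZVP//B3LYP-D3(BJ)/def2-SVP in the gas phase. The treatment of the low modes there gives a barrier of 54.1 kcal/mol in free energy (low modes after Grimme, 1 M) above the reactant at its lowest located minimum at ωB97M-V/def2-TZVP//B3LYP-D3(BJ)/def2-SVP in the gas phase.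

From where is the barrier counted? The reactant here is one molecule, with no second partner to separate from it. The zero used so far is the reactant at its lowest located minimum. The minimum at the reactant end of the path is a starting point of its own. The step has a barrier of 57.8 kcal/mol in electronic energy above the minimum at the reactant end of the path at ωB97M-V/def2-TZVP//B3LYP-D3(BJ)/def2-SVP in the gas phase.

Where does the step lead? The step shows a 28.5 kcal/mol reaction energy in electronic energy between the minima at the two ends of the path at B3LYP-D3(BJ)/def2-SVP in the gas phase. The step also has a 30.5 kcal/mol reaction energy in electronic energy between the minima at the two ends of the path at ωB97M-V/def2-TZVP//B3LYP-D3(BJ)/def2-SVP in the gas phase.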